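Student: In `[H]/[N:5]=[CH:3]/C.[CH3:2][CH:8]=[CH2:4]>>C[CH:3]([NH2:5])[CH2:4][CH:8]=[CH2:2]`, which bonds are made and broken, and what should I allow for on the barrier of a step like this one?

Tutor: Two bonds have to be made, C3-C4 and N5-H2, and one has to be broken, C2-H2. The steps of its class are taken from two public data sets and computed anew: those in which the same pattern of bonds between the same elements forms, breaks and changes in order.

Let us take the two molecules in turn. The left-hand molecule is an imine with two carbons. Its C3 carries a hydrogen and a methyl group and is joined by a double bond to N5, and N5 carries one hydrogen. The right-hand molecule is propene. Its three carbons run from C4, a methylene end, through C8, which carries one hydrogen, to C2, a methyl carbon. C4 and C8 share the double bond, C8 and C2 a single bond, and H2 is one of the three hydrogens on C2.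

Now the changes. The methylene end C4 attaches to the imine carbon C3, and C3-C4 forms as a new bond. H2 leaves C2 and goes to N5, so C2-H2 breaks and N5-H2 forms. In the same step C4-C8 drops to a single bond, C8-C2 rises to a double bond, and C3-N5 drops to a single bond. At the saddle point the reacting atoms C3, C4, C8, C2, H2 and N5 form a ring of six atoms.

The product is an open-chain amine. C3 now bears a methyl group, a hydrogen, N5 and C4; N5 bears two hydrogens, one of them the former H2; and C2 has become a methylene end.

Barriers from the separated molecules, in electronic energy, in the gas phase, on geometries optimised at B3LYP-D3(BJ)/def2-SVP. -6.2 kcal/mol: by so much this step's barrier moves from B3LYP/def2-SVP, 32.2 kcal/mol, to B3LYP-D3(BJ)/def2-SVP, 26.0 kcal/mol. Eight of ten of the 52 steps of its class computed alike show a move between -8.7 kcal/mol and -5.7 kcal/mol, with a median of -6.9 kcal/mol: this step lies inside that span. The barrier at B3LYP/def2-SVP with the class's median added came within 1.8 kcal/mol of the barrier at B3LYP-D3(BJ)/def2-SVP in eight of ten or more of these steps: allow for as much on a next step of the class. For this step the sum is 25.3 kcal/mol and the barrier at B3LYP-D3(BJ)/def2-SVP 26.0 kcal/mol: 0.7 kcal/mol apart, within the allowance; taken as it is, the barrier at B3LYP/def2-SVP misses that at B3LYP-D3(BJ)/def2-SVP by 6.2 kcal/mol; this step is itself among the 52 steps counted.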